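Student: How high is the barrier for moving the methyl group from nitrogen to carbon in `CC(=C(N)N)N(C)N`, and what does the saddle point look like?

Tutor: Let me answer by way of a forecaster who saw only the drawn structures. The forecaster thought at once of a methyl group shifting within one molecule, from one terminus of a three-atom unit to the other. The forecaster pictured the migrating carbon partly bonded to both termini at the saddle point, with a good deal of bonding given up there. For that reason the forecaster expected a barrier above those of ordinary polar additions. It reasoned that the two amino groups on the receiving carbon would make that carbon willing to take up the methyl group, and that the lone pairs on the nitrogen side could steady the methyl carbon as its old bond stretched. The forecaster judged that the product should lie close in energy to the reactant, so the transition state should be central. On the distances, the forecaster expected the forming contact to be somewhat longer than the breaking one.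

Now the structures themselves, with labels: `C[C:3](=[C:9](N)N)[N:2](N)[CH3:1]>>C/[C:3]([C:9](N)(N)[CH3:1])=[N:2]\N`. In the reactant the methyl carbon C1 is bonded to N2, which also bears an amino group and is bonded to C3. C3 carries a methyl group of its own and is doubly bonded to C9, and C9 bears two amino groups. In the product C1 is bonded to C9. Between the two pictures C1-N2 breaks and C1-C9 forms. N2-C3 rises to a double bond, and C3-C9 drops to a single bond. The four reacting atoms C1, N2, C3 and C9 make up a four-membered ring at the transition state.

What does that ring look like in the calculation? The optimised saddle point shows 2.51 Å for C1-C9 and 2.19 Å for C1-N2 at the transition state. To ask how much bonding is left, we need a convention: the charges are IAO charges and the bond orders are of Wiberg's kind, in the IAO basis, at B3LYP-D3(BJ)/def2-SVP on the data set's geometries. With it, the calculation gives a C1-N2 bond order of 0.43 at the transition state and a C1-C9 bond order of 0.30. In the three-atom unit it gives an N2-C3 bond order of 1.43 and a C3-C9 bond order of 1.26. On how far each methyl contact has come: C1-N2 has made 58% of its change in bond order, and C1-C9 has made 30% of its change in bond order. On the pair as a whole: the two forming and breaking bonds have made 44% of their change in bond order on average.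

Then the energies, which need a convention of their own: what follows is electronic energy at B3LYP-D3/TZVP in the gas phase wherever nothing else is named, with each barrier counted from the reactant as the data set optimised it on its own. The energies are the RGD1 data set's own, at B3LYP-D3/TZVP; the set assigned the saddle point to this reaction with a trained classifier and reports no path followed from it at a DFT level; bond orders and charges are ours, at B3LYP-D3(BJ)/def2-SVP on the data set's geometries. For the forward direction the calculation gives a barrier of 76.7 kcal/mol in electronic energy at B3LYP-D3/TZVP in the gas phase (above the reactant as the data set optimised it on its own). Between the two sides it gives a -7.4 kcal/mol reaction energy in electronic energy at B3LYP-D3/TZVP in the gas phase (between the molecules of the two sides, each as the data set optimised it on its own). At this level the calculation puts the product lower than the forecaster's guess, which had it close in energy to the reactant. For the way back it gives a reverse barrier in electronic energy at B3LYP-D3/TZVP in the gas phase (above the product as the data set optimised it on its own) that comes to 84.1 kcal/mol.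

That leaves the verdicts, item by item. On the barrier: the blind forecast of 48.0 kcal/mol for the barrier in electronic energy at B3LYP-D3/TZVP in the gas phase (above the reactant as the data set optimised it on its own) came out 28.7 kcal/mol too low. On the position of the saddle point: the blind forecast that the transition state would be central holds: the transition state is central. On the forming bond: the blind forecast of 2.15 Å for C1-C9 at the transition state came out 0.36 Å too short. On the breaking bond: the forecast of 2.05 Å for C1-N2 came out 0.14 Å too short, which counts as a hit.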